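`C[C:3](=O)[O:2]/[CH:6]=[C:9](/CC#N)[C:8](C)=[O:4]>>C[C:3](=O)[O:4]/[C:8](C)=[C:9](/CC#N)[CH:6]=[O:2]`

`C[C:3](=O)[O:2]/[CH:6]=[C:9](/F)[C:8](C)=[O:4]>>C[C:3](=O)[O:4]/[C:8](C)=[C:9](/F)[CH:6]=[O:2]`

The two reactions drawn here belong to one class: read from left to right, each is a 1,5-shift of an acyl group between the two oxygens of an enol ester of a 1,3-dicarbonyl compound.

Both reactions share one skeleton and one change of bonds. In each reactant an acetyl group, with its carbonyl carbon C3, is attached through O2 to the alkene carbon C6, which carries one hydrogen and is double-bonded to C9. C9 is also bonded to C8, the carbonyl carbon of a methyl ketone, with O4 as its oxygen. In the cyanomethyl member and in the fluoro member alike, O4-C3 forms and O2-C3 breaks. Along the chain between the two oxygens, C6-O2 rises to a double bond, C9-C6 drops to a single bond, C8-C9 rises to a double bond and O4-C8 drops to a single bond. The one difference is the group on C9: a cyanomethyl group, attached through its methylene carbon, in the cyanomethyl member, and a fluorine atom in the fluoro member. C9 neither gains nor loses a bond to another atom; it stands next to C6 and C8, the carbons that carry O2 and O4. Each product is an enol ester with the acetyl group on O4. C8 retains its methyl group and is double-bonded to C9, and C6 and O2 form an aldehyde group on C9.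

Two barriers that lie 1.0 kcal/mol or less apart count as too close to call; the energies at both levels rest on the geometries optimised at B3LYP-D3(BJ)/def2-SVP; a barrier means, for both members, the height above the reactant at its lowest located minimum; all barriers here are electronic energies in the gas phase. For the cyanomethyl member the barrier at B3LYP/def2-SVP is 19.6 kcal/mol, for the fluoro member it is 18.6 kcal/mol, a gap of 1.0 kcal/mol: too close to call. The cyanomethyl member's barrier stands at 18.0 kcal/mol and the fluoro member's at 16.7 kcal/mol at B3LYP-D3(BJ)/def2-SVP; between the two lies a gap of 1.3 kcal/mol, the fluoro member being the lower. Set against B3LYP/def2-SVP, B3LYP-D3(BJ)/def2-SVP moves the cyanomethyl member's barrier by -1.6 kcal/mol and the fluoro member's by -1.9 kcal/mol: the gap (the fluoro member's barrier less the cyanomethyl member's) goes from -1.0 kcal/mol to -1.3 kcal/mol and so moves by 0.3 kcal/mol. Among 311 counted pairs that 235 reactions of the class form, by size, the median move is 0.6 kcal/mol for a barrier and 0.2 kcal/mol for a gap, and eight gaps of ten move by 1.0 kcal/mol or less; of the 179 pairs whose gap is called at B3LYP/def2-SVP, the order at B3LYP-D3(BJ)/def2-SVP is the same in 159, the reverse in none and too close to call in 20; this pair is among those counted. If a further pair of this class is in question, carry the gap over from B3LYP/def2-SVP to B3LYP-D3(BJ)/def2-SVP unchanged and allow 1.0 kcal/mol, which covers eight cases of ten; a barrier by itself moves by 0.6 kcal/mol in the median, at least twice as far as a gap (0.2 kcal/mol); none of these numbers says how accurate either level is. With 0.3 kcal/mol, the move of this pair's gap lies within the allowance of 1.0 kcal/mol; at B3LYP/def2-SVP the two are too close to call; at B3LYP-D3(BJ)/def2-SVP the fluoro member has the lower barrier.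

How often such an estimate holds was counted on some computed cases of the class; for further cases it may hold less often.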